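`CC(C)C[C:2]([CH2:6][O:8][CH:3]=[CH2:4])=[CH2:7]`

A: The ring in which the bonds change has six atoms at the saddle point, C4, C3, O8, C6, C2 and C7, arranged as a chair, in this reaction: `CC(C)C[C:2]([CH2:6][O:8][CH:3]=[CH2:4])=[CH2:7]>>CC(C)C[C:2](=[CH2:6])[CH2:7][CH2:4][CH:3]=[O:8]`.

B: Take me through the reactant. What is attached to what?

A: O8 is an ether oxygen. On one side it carries the vinyl group, with C3 double-bonded to the terminal methylene C4. On the other side it carries the methylene C6, and C6 is attached to C2. C2 holds a double bond to the terminal methylene C7 and also bears the isobutyl group.

B: So this is an open chain with two carbon-carbon double bonds, and O8 stands between them?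

A: Yes. The chain runs C4, C3, O8, C6, C2, C7, and its two ends are terminal methylenes. Those two ends are the atoms that have to meet.

B: Which bonds must change to reach the product?

A: In the product C7 is attached to C4, so C4-C7 forms. O8 is no longer attached to C6, so O8-C6 breaks.

B: That makes one new bond and one lost. What becomes of the double bonds?

A: They move along the chain. C3-O8 rises to a double bond, which gives an aldehyde at C3. C6-C2 rises to a double bond, and C6 is now the terminal methylene on C2. C4-C3 drops to a single bond, and C2-C7 drops to a single bond.

B: And the isobutyl group?

A: It stays on C2, and no bond inside it changes. The product is a chain that runs from the aldehyde carbon C3 through C4 and C7 to C2, which carries the methylene C6 and the isobutyl group.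

B: All six bond changes belong to one step. How high is its barrier?

A: Energies are electronic, at B3LYP-D3(BJ)/def2-SVP; the barrier is counted from the minimum at the reactant end of the path; each number in a solvent rests on single points at the gas-phase geometries and is set against the gas phase; 0.5 kcal/mol or less counts as about the same. The calculation finds a barrier of 27.9 kcal/mol in the gas phase.

B: Acetonitrile lowers the barrier by 1.0 kcal/mol in the conductor-like model and lowers it by 1.0 kcal/mol in SMD.

A: Toluene lowers the barrier by 0.5 kcal/mol in the conductor-like model and lowers it by 0.9 kcal/mol in SMD: the first counts as about the same as in the gas phase.

B: Between the two solvents in the conductor-like model the barrier differs by 0.5 kcal/mol, which counts as about the same.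

A: The charges are IAO charges. The labelled atoms are the five carbons C2, C3, C4, C6 and C7 and the oxygen O8, and at them C4-C7 forms, O8-C6 breaks, C3-O8 rises to a double bond, C6-C2 rises to a double bond, C4-C3 drops to a single bond and C2-C7 drops to a single bond. The labelled atoms bear 0.11 e more charge, whatever its sign, at the transition state than at the reactant end of the path. In every 100 steps computed alike whose labelled atoms bear over 0.10 e more charge, signs aside, at the transition state, acetonitrile in the conductor-like model lowers the barrier in 64, raises it in 16 and leaves it about the same in 20: this step belongs to the 64 with the lower barrier; in SMD acetonitrile lowers this step's barrier.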